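The forecaster saw the drawn structures and the bonds that change. It saw no number of the calculation. The step runs as `O=[C:6]1[O:8][C@H:10]2[CH:9]=[CH:1][C@:3]1(Cl)[C:5](c1cccs1)=[CH:2]2>>O=[C:6]=[O:8].Cl[c:3]1[cH:1][cH:9][cH:10][cH:2][c:5]1-c1cccs1`. As drawn, from left to right, this step is a retro-Diels-Alder loss of carbon dioxide from the bicyclic adduct of a 2-pyrone and an alkyne. The six-membered carbocycle of the reactant runs through C1, C3, C5, C2, C10 and C9 and is drawn with two double bonds, C1-C9 and C5-C2. C3 bears the chlorine, and C5 bears the thiophene ring. A bridge of two atoms spans C3 and C10: the carbonyl carbon C6 is bonded to C3, and the ring oxygen O8 is bonded to C10. C6 and O8 are also bonded to each other, which closes a lactone. C3-C6 and C10-O8 break, and no bond is drawn as forming. C6 and O8 leave as carbon dioxide, and the carbocycle remains as a benzene ring that carries the chlorine and the thiophene ring on neighbouring carbons.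

The forecaster judged the step strongly exergonic. It reasoned that the benzene ring and the small linear molecule should supply the driving force. The forecaster expected an early transition state from that, with both breaking bonds stretched only moderately past their resting lengths. It thought the carbon-oxygen bond at C10 weaker and more polar than the carbon-carbon bond at C3. The forecaster expected C10-O8 to stretch further than C3-C6. The forecaster reasoned that the rigid bridge should force both sigma bonds to weaken before the new ring offers any stabilization. It expected the chlorine and the thiophene ring to lower the barrier slightly.

The optimised reactant has C10-O8 at 1.47 Å at the reactant end of the path. The saddle point of the calculation has C10-O8 at 1.90 Å at the transition state. The forecast of 2.15 Å for C10-O8 is 0.25 Å longer than the calculated value. In the carbon-carbon bond of the bridge, the optimised reactant has C3-C6 at 1.57 Å at the reactant end of the path. The saddle point has C3-C6 at 1.78 Å at the transition state. The forecast of 2.05 Å for C3-C6 is 0.27 Å longer than the calculated value. The motion across this saddle point belongs to a single imaginary frequency of 581i cm-1, and of the stretching of the two breaking bonds in the imaginary mode, C10-O8 makes up 53%. Along the path the bonds change in one stage.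

For the energies of the step, barriers are counted from the minimum at the reactant end of the path; unless something else is named they are given in free energy (harmonic, 1 atm), in the gas phase, at ωB97M-V/def2-TZVP//B3LYP-D3(BJ)/def2-SVP. Across the step as a whole the calculation gives a reaction energy in free energy (harmonic, 1 atm) between the minima at the two ends of the path at ωB97M-V/def2-TZVP//B3LYP-D3(BJ)/def2-SVP in the gas phase that comes to -56.1 kcal/mol. The climb to the saddle point comes out as a barrier in free energy (harmonic, 1 atm) above the minimum at the reactant end of the path at ωB97M-V/def2-TZVP//B3LYP-D3(BJ)/def2-SVP in the gas phase that comes to 16.2 kcal/mol. The blind forecast of 26.0 kcal/mol for the barrier in free energy (harmonic, 1 atm) above the minimum at the reactant end of the path at ωB97M-V/def2-TZVP//B3LYP-D3(BJ)/def2-SVP in the gas phase lies 9.8 kcal/mol over the calculated value.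

How far the bonds have come at the saddle point is the remaining question. By bond order is meant the Wiberg bond order in the IAO basis, by charge the IAO charge, at B3LYP-D3(BJ)/def2-SVP. The bridge shows a C3-C6 bond order of 0.62 at the transition state and a C10-O8 bond order of 0.46. Within the departing unit the calculation has an O8-C6 bond order of 1.39. Around the carbocycle the saddle point shows a C1-C9 bond order of 1.74 and a C5-C2 bond order of 1.60. At C3 the ring has a C3-C1 bond order of 1.09 and a C3-C5 bond order of 1.05. At C10 the ring has a C9-C10 bond order of 1.14 and a C10-C2 bond order of 1.19. C3-C6 has made 29% of its change in bond order, and C10-O8 has made 48% of its change in bond order. On average the two breaking bonds stand at 38% of their change in bond order. The blind forecast that the transition state would be early holds: the saddle point is early.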